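As drawn, `C/[N:9]=[CH:5]/[CH:2]=[CH:7]\[O:3][Si:1](C)(C)C(F)F>>C[N:9](/[CH:5]=[CH:2]\[CH:7]=[O:3])[Si:1](C)(C)C(F)F` has on O3 a silicon atom, Si1, that bears two methyl groups and a difluoromethyl group, and on N9 a methyl group. The step drawn here, read from left to right, is a 1,5-shift of a silyl group from oxygen to nitrogen. The reactant, `C/[N:9]=[CH:5]/[CH:2]=[CH:7]\[O:3][Si:1](C)(C)C(F)F`, is a neutral open chain that runs N9, C5, C2, C7, O3, with no ring in it. N9 is an imine nitrogen, joined to C5 by a double bond, and its methyl group stands trans to C2 across that bond. C5, C2 and C7 each bear one hydrogen. C5 is joined to C2 by a single bond, and C2 to C7 by a double bond, across which C5 and O3 stand cis. O3 is the oxygen of a silyl enol ether, singly bonded to C7 and to Si1. In the step, the N9-Si1 bond forms and the O3-Si1 bond breaks. N9-C5 drops to a single bond, and C2-C7 drops to a single bond. C5-C2 rises to a double bond, and C7-O3 rises to a double bond. In the product, `C[N:9](/[CH:5]=[CH:2]\[CH:7]=[O:3])[Si:1](C)(C)C(F)F`, N9 bears Si1 as its new substituent, C7 and O3 form an aldehyde group, and N9 and C7 stand cis across the new C5-C2 double bond. In this class one molecule passes through the saddle point; level, geometries and harmonic frequencies: B3LYP-D3(BJ)/def2-SVP; an ideal gas, 298.15 K, 1 atm; barriers count from the reactant at its lowest located minimum. A Gibbs free energy of activation adds to the electronic barrier the changes in zero-point energy, thermal enthalpy and, times minus the temperature, entropy. This step's barrier: 5.7 kcal/mol in electronic energy, 8.0 kcal/mol in free energy; the correction is +2.3 kcal/mol. 65 of this class's steps give a median correction of +2.3 kcal/mol; their middle four fifths span +1.5 kcal/mol to +3.5 kcal/mol; the step told here lies inside that range. An estimate for a further step of the class: its electronic barrier and 2.3 kcal/mol on top, give or take 1.2 kcal/mol; at least four counted steps in five bear that out. Here: 5.7 kcal/mol plus 2.3 kcal/mol makes 8.0 kcal/mol, against 8.0 kcal/mol computed: 0.0 kcal/mol apart, inside the margin.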